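Which way round does the alkyne add to this diazo amide, and how high is the barrier each way?

Let us start with what the drawings give us. The diazo partner is `CN(C)C(=O)[CH:7]=[N+:3]=[N-:2]`. Its carbon C7 carries one hydrogen and a dimethylamide carbonyl group, and it is double-bonded to N3, which bears the positive formal charge. The terminal N2 bears the negative one. The alkyne is `CC[C:8]#[CH:4]`. Of its two triple-bonded carbons, C4 carries a hydrogen and C8 carries the ethyl group. The diazo partner offers C7 and N2 as its two ends, so they can meet the two alkyne carbons in two ways.

One way is `CN(C)C(=O)[CH:7]=[N+:3]=[N-:2].CC[C:8]#[CH:4]>>CC[C:8]1=[CH:4][C@H:7](C(=O)N(C)C)[N:3]=[N:2]1`. Here C7-C4 forms and N2-C8 forms, and the product is `CCC1=C[C@H](C(=O)N(C)C)N=N1`. The ethyl-bearing carbon ends up bonded to nitrogen, which gives this route its name: the substituted carbon at nitrogen path. The other way is `CN(C)C(=O)[CH:7]=[N+:3]=[N-:2].CC[C:8]#[CH:4]>>CC[C:8]1=[CH:4][N:2]=[N:3][C@@H:7]1C(=O)N(C)C`. Here C7-C8 forms and N2-C4 forms, and the product is `CC[C:8]1=[CH:4][N:2]=[N:3][C@@H:7]1C(=O)N(C)C`. The ethyl-bearing carbon ends up bonded to C7, and this route is the substituted carbon at carbon path. Each product holds a five-membered ring made of C7, N3, N2 and both alkyne carbons, and in each C7-N3 drops to a single bond and C4-C8 drops to a double bond. Look at where the groups land. In the first product C4 stands between the ring atoms that carry the ethyl group and the amide group, and in the second product those two ring atoms are neighbours.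

What might one say from the structures alone? The forecaster reasoned that orbital overlap would pair N2 with C4 and C7 with C8. It judged that this bias should be weak with an ethyl group on the alkyne. The forecaster argued that the ethyl group on C8 would get in the way of the amide group on C7 in that pairing. It thought that the other pairing would keep the two groups at opposite ends of the transition state. The forecaster expected that the substituted carbon at nitrogen path would have the lower barrier.

What follows is electronic energy at ωB97M-V/def2-TZVP on geometries from B3LYP-D3(BJ)/def2-SVP in the gas phase, with each barrier counted from the separated molecules, wherever nothing else is named. The blind forecast that the substituted carbon at nitrogen path would have the lower barrier does not hold: the barrier in electronic energy above the separated molecules at ωB97M-V/def2-TZVP//B3LYP-D3(BJ)/def2-SVP in the gas phase on the substituted carbon at carbon path, 21.1 kcal/mol, and that on the substituted carbon at nitrogen path, 21.0 kcal/mol, are about the same. Put as a single gap, the barrier in electronic energy above the separated molecules at ωB97M-V/def2-TZVP//B3LYP-D3(BJ)/def2-SVP in the gas phase of the substituted carbon at nitrogen path and that of the substituted carbon at carbon path lie 0.1 kcal/mol apart, which counts as about the same. The substituted carbon at nitrogen path and the substituted carbon at carbon path lie too close to name a winner.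

What do the two saddle points look like? On each path the reacting atoms form a ring of five atoms, and the carbonyl group on C7 is s-trans. On the substituted carbon at nitrogen path the optimised structure has C7-C4 at 2.21 Å and N2-C8 at 2.33 Å at the transition state of the substituted carbon at nitrogen path. The substituted carbon at carbon path comes to C7-C8 at 2.23 Å and N2-C4 at 2.28 Å at the transition state of the substituted carbon at carbon path.

How far have these forming bonds come? By bond order is meant the Wiberg bond order in the IAO basis, at B3LYP-D3(BJ)/def2-SVP. On that measure, the mean share of their change in bond order that the two forming bonds have made at the transition state of the substituted carbon at carbon path, 28%, and that at the transition state of the substituted carbon at nitrogen path, 27%, are about the same. The two paths show a synchronicity of 0.91 at the transition state of the substituted carbon at carbon path and a synchronicity of 0.86 at the transition state of the substituted carbon at nitrogen path. As for the position along the path, the transition state is early in both paths.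

Now look past the saddle points to the products: the reaction energy in electronic energy between the separate, relaxed molecules of the two sides at ωB97M-V/def2-TZVP//B3LYP-D3(BJ)/def2-SVP in the gas phase on the substituted carbon at carbon path, -50.7 kcal/mol, and that on the substituted carbon at nitrogen path, -50.9 kcal/mol, are about the same. For a second look at the barriers, the barrier in electronic energy above the separated molecules at B3LYP-D3(BJ)/def2-SVP in the gas phase on the substituted carbon at carbon path, 16.2 kcal/mol, and that on the substituted carbon at nitrogen path, 16.2 kcal/mol, are about the same.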